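`FC(F)(F)[C:3]([CH:1]=[C:8]=[O:5])=[O:10].FC(F)(F)[C:7]#[CH:2]>>FC(F)(F)[c:3]1[cH:1][c:8](=[O:5])[c:7](C(F)(F)F)[cH:2][o:10]1`

`FC(F)(F)[C:3]([CH:1]=[C:8]=[O:5])=[O:10].Fc1ccc([C:7]#[CH:2])cc1>>Fc1ccc(-[c:7]2[c:8](=[O:5])[cH:1][c:3](C(F)(F)F)[o:10][cH:2]2)cc1`

Read from left to right, both reactions drawn here are of one class: each is a [4+2] cycloaddition of an alpha-oxoketene with an alkyne to a 4H-pyran-4-one.

The single change between the two structures is the group on C7 of the alkyne: a trifluoromethyl group in the trifluoromethyl member, and a 4-fluorophenyl group, bound through a ring carbon, in the 4-fluorophenyl member. The alpha-oxoketene is the same molecule in both members. Its chain runs from the ketene oxygen O5 through C8 and C1 to C3, and C3 bears the ketone oxygen O10 and a trifluoromethyl group of its own. The alkyne is terminal: C2 carries a hydrogen atom, and C7 carries the varied group. In both members two new bonds form, O10-C2 and C8-C7, and no bond breaks. As drawn, C3-C1 rises to a double bond, O10-C3 drops to a single bond, C1-C8 drops to a single bond, and C2-C7 drops from a triple to a double bond. The varied group sits directly on C7, an atom that gains a bond; C2, next to it, gains the other new bond. Each product is a six-membered ring with one oxygen atom in it, a pyranone. Around the ring stand O10, C3, C1, C8, C7 and C2, with O5 on C8 as the ring ketone oxygen. The varied group stands on C7, next to the ketone carbon C8. The trifluoromethyl member's product bears two trifluoromethyl groups, and the 4-fluorophenyl member's product bears one trifluoromethyl group and one 4-fluorophenyl group.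

No structure is optimised anew in the solvent model: the geometries are the gas-phase ones; both members' barriers are counted from the separated molecules; the barriers are given in electronic energy, all of them at B3LYP-D3(BJ)/def2-SVP; which barrier is the lower is said only for gaps over 1.0 kcal/mol.

The trifluoromethyl member's barrier stands at 13.6 kcal/mol and the 4-fluorophenyl member's at 16.0 kcal/mol in the gas phase: the two lie 2.4 kcal/mol apart, and the trifluoromethyl member has the lower barrier.

In a conductor-like polarizable continuum model of toluene one finds a barrier of 15.0 kcal/mol for the trifluoromethyl member and of 17.6 kcal/mol for the 4-fluorophenyl member: the two lie 2.6 kcal/mol apart, and the trifluoromethyl member has the lower barrier.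

Between the gas phase and the conductor-like model of toluene the two barriers move by +1.4 kcal/mol (the trifluoromethyl member) and +1.6 kcal/mol (the 4-fluorophenyl member); the gap, the 4-fluorophenyl member's barrier less the trifluoromethyl member's, goes from +2.4 kcal/mol to +2.6 kcal/mol: a move of 0.2 kcal/mol.

For the 301 pairs counted in this class, which 218 reactions make up, barriers move by 1.4 kcal/mol in the median, gaps by 0.2 kcal/mol, each taken without its sign; in eight of ten pairs the gap moves by 0.4 kcal/mol at most; the order that is called in the gas phase, in 196 pairs, stands in the conductor-like model of toluene in 181, is turned round in none and is too close to call in 15; this pair is among those counted.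

If a further pair of this class is in question, the gap in the conductor-like model of toluene is usually found within 0.4 kcal/mol of the gap in the gas phase; a single barrier is another matter: its median move, 1.4 kcal/mol, is at least twice the gap's, 0.2 kcal/mol; how true the continuum model is lies outside these numbers.

For this pair the gap's move is 0.2 kcal/mol: within the 0.4 kcal/mol that covers eight cases of ten; the order of the two holds, with the trifluoromethyl member the lower in the gas phase as in the conductor-like model of toluene.

How often such an estimate holds was counted on some computed cases of the class; for further cases it may hold less often.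

With the geometries unchanged, a better level, ωB97M-V/def2-TZVP, gives gas-phase barriers of 21.3 kcal/mol for the trifluoromethyl member and 23.7 kcal/mol for the 4-fluorophenyl member.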